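`FC(F)(F)c1ccc(/[CH:1]=[CH:3]/[CH2:9][SiH3:4])cc1>>FC(F)(F)c1ccc([C@@H:1]([CH:3]=[CH2:9])[SiH3:4])cc1`

`O=C(C(F)(F)F)/[CH:1]=[CH:3]/[CH2:9][SiH3:4]>>O=C(C(F)(F)F)[C@@H:1]([CH:3]=[CH2:9])[SiH3:4]`

One class holds both reactions shown: taken from left to right as drawn, either one is a 1,3-silyl shift of an allylsilane.

The 4-(trifluoromethyl)phenyl member and the trifluoroacetyl member share a three-carbon chain, C1, C3 and C9, and a silyl group whose silicon atom is Si4. On the left-hand side of each reaction, C9 is a methylene carbon bearing the silyl group, and C1 is an alkene carbon bearing the varied group. On the right-hand side, C1 is a saturated stereocentre bearing the silyl group, the varied group, C3 and a hydrogen atom, and C9 is the terminal carbon of a vinyl group. Si4-C1 is the new bond, and Si4-C9 is lost. C3-C1 drops to a single bond, and C9-C3 rises to a double bond. The one group that is changed stands on C1. In the 4-(trifluoromethyl)phenyl member it is a benzene ring, bound to C1 through one ring carbon, with a trifluoromethyl group para to that carbon. In the trifluoroacetyl member it is a carbonyl carbon bound to C1, bearing an oxygen atom and a trifluoromethyl group. On both sides of each reaction, this group is attached directly to C1, an atom whose bonds change.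

Structures are not part of the comparison: reactants and products are the gas-phase ones in both media; a difference of 1.0 kcal/mol or less is too close to call; above that, the lower reaction energy is the more negative or less positive one; the reaction energies compared are electronic ones, from the single level B3LYP-D3(BJ)/def2-SVP; right-hand side less left-hand side, taken between the reactant and the product, each at its lowest located minimum: that is either member's reaction energy.

In the gas phase the 4-(trifluoromethyl)phenyl member shows a reaction energy of 6.5 kcal/mol, the trifluoroacetyl member one of 5.3 kcal/mol: the trifluoroacetyl member is lower in reaction energy by 1.2 kcal/mol.

For the reaction energy in a conductor-like polarizable continuum model of toluene the calculation returns 6.5 kcal/mol for the 4-(trifluoromethyl)phenyl member and 5.8 kcal/mol for the trifluoroacetyl member: too close to call, the difference being 0.7 kcal/mol.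

The difference, the trifluoroacetyl member's reaction energy less the 4-(trifluoromethyl)phenyl member's, is what a formal exchange would cost or give: the trifluoroacetyl member's reaction forwards together with the 4-(trifluoromethyl)phenyl member's backwards.

On going from the gas phase to the conductor-like model of toluene the reaction energy of the 4-(trifluoromethyl)phenyl member shifts by 0.0 kcal/mol, the one of the trifluoroacetyl member by +0.5 kcal/mol: the difference goes from -1.2 kcal/mol to -0.7 kcal/mol, a change of 0.5 kcal/mol.

In this class, where 241 pairs of 183 reactions are counted, the median shift of a reaction energy is 0.1 kcal/mol in size, the median change of a difference 0.1 kcal/mol; eight in ten differences change by 0.3 kcal/mol or less; for the 133 pairs that can be ranked in the gas phase, the ranking in the conductor-like model of toluene is the same in 127, reversed in none and too close to call in 6; this pair is part of that count.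

In the case of one more pair from this class, carry the difference in the gas phase over unchanged; eight times out of ten the difference in the conductor-like model of toluene lies within 0.3 kcal/mol of that; the lower member stays the lower in 127 of 133 pairs that can be ranked; for a single reaction energy the median shift, 0.1 kcal/mol, is not above the 0.1 kcal/mol by which a difference changes; the accuracy of the continuum model is not what these counts test.

For this pair the rule is off by 0.5 kcal/mol, a miss outside the 0.3 kcal/mol that covers eight pairs in ten; the trifluoroacetyl member lies lower in the gas phase, while in the conductor-like model of toluene no lower member can be named.

How often such an estimate holds was counted on some computed cases of the class; for further cases it may hold less often.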